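Start with the groups on and next to the reacting atoms, and read them off the reaction as drawn: `Br[C:4]#[N+:9][O-:3].COc1ccc(C[C:6]#[CH:8])cc1>>COc1ccc(C[c:6]2[c:4](Br)[n:9][o:3][cH:8]2)cc1`. The step drawn here, read from left to right, is a 1,3-dipolar cycloaddition of a nitrile oxide to an alkyne.

What does each molecule bring? The nitrile oxide, `[O-:3][N+:9]#[C:4]Br`, is a chain of bromine, C4, N9 and O3. C4 carries the bromine and is triply bonded to N9. N9 carries the formal positive charge, and O3, at the end of the chain, carries the formal negative charge. The alkyne, `[CH:8]#[C:6]Cc1ccc(OC)cc1`, has its triple bond between C6 and C8. C8 stands at the end of the chain and bears one hydrogen. C6 bears a methylene group, and that methylene links it to a benzene ring with a methoxy group para to the methylene. Neither the benzene ring nor the methoxy group is bonded to a reacting atom.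

Which bonds change? Two bonds form: C4-C6 joins the carbon that bears the bromine to the alkyne carbon that bears the methylene, and O3-C8 joins the oxygen to the alkyne carbon that bears the hydrogen. C4-N9 and C6-C8 are each drawn as triple bonds on the left, and on the right each is a bond of the new ring. N9-O3 is drawn as a single bond on both sides, and the formal charges on N9 and O3 are gone on the right. No atom leaves.

What is new in the product, `COc1ccc(C[c:6]2[cH:8][o:3][n:9][c:4]2Br)cc1`? A ring of five atoms closes through C4, C6, C8, O3 and N9. In it, C4 bears the bromine, C6 the methylene and C8 its hydrogen, while N9 and O3 carry no further group.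

Electronic energies in the gas phase, barriers from the separated molecules; both levels on geometries from B3LYP-D3(BJ)/def2-SVP. -8.4 kcal/mol: by so much this step's barrier moves from B3LYP/def2-SVP, 14.9 kcal/mol, to B3LYP-D3(BJ)/def2-SVP, 6.5 kcal/mol. Over 117 steps of the class, computed alike, that change has a median of -6.8 kcal/mol; its middle eight tenths run from -8.5 kcal/mol to -5.2 kcal/mol: this step lies inside that span. For a next step of this class computed alike: add the class's median to the barrier at B3LYP/def2-SVP and allow for 1.7 kcal/mol: in eight of ten or more of these steps the sum lay that near the barrier at B3LYP-D3(BJ)/def2-SVP. For this step too the sum came within the allowance: 8.1 kcal/mol, 1.6 kcal/mol from its barrier at B3LYP-D3(BJ)/def2-SVP; taken as it is, the barrier at B3LYP/def2-SVP misses that at B3LYP-D3(BJ)/def2-SVP by 8.4 kcal/mol; this step is itself among the 117 steps counted.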